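`C[c:8]1[cH:9]o[c:5](O)[c:4]1C`

A hydroxyl group and the ring oxygen sit on C5, the ring oxygen and one hydrogen sit on C9, and one methyl group sits on each of C4 and C8: `C[c:8]1[cH:9]o[c:5](O)[c:4]1C>>C[C:8]1=[C:4](C)[C@:5]2(O)O[C@@H:9]21`. In this step a carbon-carbon bond forms, an aromatic carbon-carbon bond becomes a double bond, two aromatic carbon-carbon bonds become single bonds and two aromatic carbon-oxygen bonds become single bonds; the steps of its class, steps that start from one molecule, taken from a public data set and computed anew, all share this pattern of bonds between the same elements. Of a structure only the changing bonds, and which of them have an atom in common, decide on membership; 10 non-hydrogen atoms is the largest member's size.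

What is the starting molecule? It is a furan, a five-membered ring of four carbons and one oxygen. The carbon chain of that ring runs from C5 through C4 and C8 to C9. C5 and C9 are the two carbons bonded to the oxygen, and no bond joins them as drawn.

Which bonds change? The new bond C5-C9 forms between those two carbons. C5-C4 drops to a single bond, C4-C8 rises to a double bond, and C8-C9 drops to a single bond.

What does the product contain? It holds two fused rings: a four-membered carbon ring with one double bond, and a three-membered ring containing the oxygen. Their shared edge is the new bond C5-C9. C5 now bears the hydroxyl group and the ring oxygen beside C4 and C9. C9 bears its hydrogen and the ring oxygen beside C8. C4 and C8, each with its methyl group, are the two ends of the double bond.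

B3LYP-D3(BJ)/def2-SVP for energies, geometries and harmonic frequencies alike, an ideal gas at 298.15 K and 1 atm; in this class one molecule passes through the saddle point, and barriers count from the minimum at the reactant end of the path. To reach a free energy of activation the electronic barrier is corrected for zero-point energy, for thermal enthalpy and, through minus the temperature times its change, for entropy. This step's barrier: 90.9 kcal/mol in electronic energy, 88.9 kcal/mol in free energy; the correction is -2.0 kcal/mol. 57 steps of the class are counted: their median correction is -2.7 kcal/mol, and four of five run from -3.5 kcal/mol to -1.8 kcal/mol; this step's correction lies inside that range. An estimate for a further step of the class: its electronic barrier with 2.7 kcal/mol taken off, give or take 0.9 kcal/mol; at least four counted steps in five bear that out. Here: 90.9 kcal/mol less 2.7 kcal/mol leaves 88.2 kcal/mol, against 88.9 kcal/mol computed: 0.7 kcal/mol apart, inside the margin.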